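The question: how high is the barrier of the step below, and how does one saddle point come to carry several numbers?

In the diazo compound `c1ccc([CH:1]=[N+:4]=[N-:3])cc1`, C1 carries a phenyl group and one hydrogen, and it is bonded to N4, which in turn is bonded to the terminal N3. In the alkyne `C[C:6]#[C:7]CC#N`, C6 carries a methyl group, while C7 carries a methylene group that bears the cyano group. The product as drawn is `C[C:6]1=[C:7](CC#N)[C@@H:1](c2ccccc2)[N:4]=[N:3]1`. Comparing the drawings, two bonds form: C1-C7 and N3-C6. C1-N4 drops to a single bond, and C7-C6 drops to a double bond. The product holds a five-membered ring made up of C1, N4, N3, C6 and C7. C1 keeps its phenyl group and its hydrogen, and the methyl group and the methylene group stay on C6 and C7.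

The step drawn here, read from left to right, is a 1,3-dipolar cycloaddition of a diazo compound to an alkyne.

What remains open is a matter of numbers. How high does the saddle point stand above the two separated molecules? How far does that figure move when the same geometries are taken to other levels? What does a surrounding medium do to it? And where does the step lead?

For this answer, energies are given in electronic energy at ωB97M-V/def2-TZVP//B3LYP-D3(BJ)/def2-SVP in the gas phase and a barrier is counted from the separated molecules, unless something else is named. On those terms the calculation arrives at a barrier that comes to 14.3 kcal/mol above the separated molecules, in electronic energy at ωB97M-V/def2-TZVP//B3LYP-D3(BJ)/def2-SVP in the gas phase.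

Now the geometries stay and the level changes. Side by side, the barrier in electronic energy above the separated molecules in the gas phase, always with the saddle point and the minima on both sides as optimised at B3LYP-D3(BJ)/def2-SVP, comes to 10.6 kcal/mol at B3LYP-D3(BJ)/def2-SVP, 18.6 kcal/mol at B3LYP/6-31G(d), 13.3 kcal/mol at B3LYP-D3(BJ)/def2-TZVP, 10.3 kcal/mol at PBE0-D3(BJ)/def2-SVP and 14.3 kcal/mol at ωB97M-V/def2-TZVP. Each shift below is taken against the level on which the geometries were optimised. In the first pair, from B3LYP-D3(BJ)/def2-SVP to B3LYP/6-31G(d)//B3LYP-D3(BJ)/def2-SVP the barrier, counted from the separated molecules, rises by 8.0 kcal/mol; both barriers are in electronic energy in the gas phase. In the next pair, from B3LYP-D3(BJ)/def2-SVP to B3LYP-D3(BJ)/def2-TZVP//B3LYP-D3(BJ)/def2-SVP the barrier, counted from the separated molecules, rises by 2.7 kcal/mol; both barriers are in electronic energy in the gas phase. In the third pair, from B3LYP-D3(BJ)/def2-SVP to PBE0-D3(BJ)/def2-SVP//B3LYP-D3(BJ)/def2-SVP the barrier, counted from the separated molecules, moves by 0.3 kcal/mol: the two values count as about the same; both barriers are in electronic energy in the gas phase.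

The medium comes last, with two solvents and two continuum models for each. For the first solvent, the calculation says that the barrier, counted from the separated molecules, rises by 3.4 kcal/mol on the way from the gas phase into a conductor-like polarizable continuum model of acetonitrile, at B3LYP-D3(BJ)/def2-SVP, in electronic energy, and that the barrier, counted from the separated molecules, rises by 3.6 kcal/mol on the way from the gas phase into the SMD (solvation model based on density) continuum model of acetonitrile, at B3LYP-D3(BJ)/def2-SVP, in electronic energy. For the second solvent, the barrier, counted from the separated molecules, rises by 1.9 kcal/mol on the way from the gas phase into a conductor-like polarizable continuum model of toluene, at B3LYP-D3(BJ)/def2-SVP, in electronic energy, and the barrier, counted from the separated molecules, rises by 2.3 kcal/mol on the way from the gas phase into the SMD (solvation model based on density) continuum model of toluene, at B3LYP-D3(BJ)/def2-SVP, in electronic energy.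

That leaves the destination of the step. The step shows a reaction energy that comes to -40.7 kcal/mol between the minima at the two ends of the path, in electronic energy at B3LYP-D3(BJ)/def2-SVP in the gas phase. The calculation also reaches a reaction energy that comes to -46.9 kcal/mol between the minima at the two ends of the path, in electronic energy at ωB97M-V/def2-TZVP//B3LYP-D3(BJ)/def2-SVP in the gas phase.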